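Problem: for the step `[H]/[N:9]=[C:2](\C=O)[C:1](=C)[CH:5]=O>>C=[C:1]=[C:2](C=O)[NH:9][CH:5]=O`, how high is the barrier above the reactant, and how long are C5-N9 and C1-C5 at the transition state? The answer is wanted in the following convention. The saddle point and the energies are the RGD1 data set's: electronic energies at B3LYP-D3/TZVP in the gas phase, each side as the set optimised it. The set assigned the saddle point to this reaction with a trained classifier and reports no path followed from it at a DFT level. Bond orders (Wiberg, IAO basis) and IAO charges are ours, at B3LYP-D3(BJ)/def2-SVP on the set's geometries.

Solution. The structures are read as drawn. In the reactant `[H]/[N:9]=[C:2](\C=O)[C:1](=C)[CH:5]=O` the formyl carbon C5 is bonded to C1, C1 is bonded to C2, and C2 is doubly bonded to the imine nitrogen N9. In the product `C=[C:1]=[C:2](C=O)[NH:9][CH:5]=O` the formyl group sits on N9, and C1 is the middle carbon of an allene. The bond C5-N9 forms and the bond C1-C5 breaks. C2-C1 rises to a double bond, and C2-N9 drops to a single bond. The atoms C1, C2, N9 and C5 close a ring of four atoms at the transition state.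

How high should the barrier be? The forecaster pictured the nitrogen lone pair attacking the formyl carbon while the carbon-carbon bond departs. It reasoned that this would make the shift easier than a rigid four-centre migration of an alkyl group. It also expected a cost for the small ring and for twisting the skeleton toward the allene. For this case the calculation gives a barrier above the reactant that comes to 50.9 kcal/mol. On the barrier: the blind forecast of 40.0 kcal/mol for the barrier was 10.9 kcal/mol too low. For the two sides set next to each other the calculation gives a reaction energy that comes to -3.9 kcal/mol. The way back then has a reverse barrier above the product that comes to 54.8 kcal/mol.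

How long are the two bonds at the saddle point? The forecaster expected a nearly balanced geometry with both bonds much stretched. It thought that the bond to the smaller, nucleophilic nitrogen should be the shorter of the two. The calculated saddle point shows 1.60 Å for C5-N9 and 1.85 Å for C1-C5 at the transition state. On the forming bond: the forecast of 1.95 Å for C5-N9 was 0.35 Å too long. On the breaking bond: the forecast of 2.10 Å for C1-C5 was 0.25 Å too long. On how far each has come: C5-N9 has made 62% of its change in bond order, and C1-C5 has made 45% of its change in bond order.

In short: a barrier of 50.9 kcal/mol above the reactant at B3LYP-D3/TZVP; C5-N9 at 1.60 Å and C1-C5 at 1.85 Å at the transition state.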